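Here is the reaction, `C/[CH:5]=[N+:2](/C)[O-:6].CC[CH:7]=[C:9](C)C>>CC[C@@H:7]1[C@@H:5](C)[N:2](C)[O:6][C:9]1(C)C`: which bonds have to be made and which broken?

As drawn, from left to right, this step is a 1,3-dipolar cycloaddition of a nitrone to an alkene.

Two bonds form, C5-C7 and O6-C9. No bond breaks in the drawing. C5-N2 drops to a single bond, and C7-C9 drops to a single bond.

Now take the molecules one at a time. The nitrone brings three reacting atoms, C5, N2 and O6. C5 carries one hydrogen and a methyl group and is double-bonded to N2. N2 bears a methyl group and the positive formal charge, and O6, bonded to N2, has the negative formal charge. The alkene brings C7 and C9, joined by a double bond. C7 carries one hydrogen and an ethyl group, and C9 carries two methyl groups.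

The product is an isoxazolidine, whose five ring atoms run C5, C7, C9, O6, N2. The formal charges of N2 and O6 are gone in it. C5 and C7 are stereocentres in the product, each drawn with a defined configuration.

The level is B3LYP-D3(BJ)/def2-SVP throughout, and the kind of energy is electronic; each barrier stands above the separated molecules; every structure stays as optimised in the gas phase; a solvent model changes the energy alone. This step's barrier is 11.2 kcal/mol in the gas phase and 14.6 kcal/mol in a conductor-like polarizable continuum model of acetonitrile: a change of +3.4 kcal/mol. Looking at all 489 counted steps of this class, the shifts centre on a median of +3.0 kcal/mol, with eight of ten inside +1.6 kcal/mol to +4.4 kcal/mol; this step, itself counted, lies within that span. Turning to a further step of this class, the barrier in the conductor-like model of acetonitrile is estimated as the one in the gas phase plus 3.0 kcal/mol, the margin being 1.4 kcal/mol, the span's greatest distance from the median; the margin tells how well the one medium's barrier can stand in for the other's, nothing on the continuum model's accuracy. Carried out on this step, the rule gives 11.2 kcal/mol plus 3.0 kcal/mol, that is 14.2 kcal/mol, while the conductor-like model of acetonitrile gives 14.6 kcal/mol, so that 0.4 kcal/mol lies between the two, inside the margin; had nothing been added, 3.4 kcal/mol would lie between the two.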